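Notes to self on the fork in `Cc1ccc(/[CH:5]=[CH:2]\[O:6][CH2:3][CH:4]=[CH2:8])cc1>>Cc1ccc([C@H:5]([CH2:8][CH:4]=[CH2:3])[CH:2]=[O:6])cc1`. Start with what sits where in `Cc1ccc(/[CH:5]=[CH:2]\[O:6][CH2:3][CH:4]=[CH2:8])cc1`. O6 links a two-atom unit and a three-atom unit. On one side is the vinyl part, C5 and C2, with C2 bonded to O6 and C5 carrying the para-methylphenyl ring; ring and oxygen are drawn cis across that double bond. On the other side is the allyl part, C3, C4 and C8, with C3 bonded to O6 and C8 as the free methylene end. The allyl carbons bear only hydrogens. The methyl group on the ring is para to C5, away from all reacting atoms.

Bond bookkeeping is identical for both paths. C5-C8 forms and O6-C3 breaks. C2-O6 rises to a double bond, giving the aldehyde, and C3-C4 rises to a double bond, giving the new terminal alkene. C5-C2 drops to a single bond, and C4-C8 drops to a single bond. In each case the reacting atoms form a ring of six atoms at the transition state. The paths go by the shape of that ring: chair, which ends at `[CH2:3]=[CH:4][CH2:8][C@H:5]([CH:2]=[O:6])c1ccc(C)cc1`, and boat, which ends at `[CH2:3]=[CH:4][CH2:8][C@@H:5]([CH:2]=[O:6])c1ccc(C)cc1`. Same connectivity, drawn with opposite configuration at the new stereocentre C5: these are mirror images, and each path gives both from the achiral reactant.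

What would one guess from the drawings alone? The forecaster reasoned that a chair arrangement of the six atoms should be staggered, whereas a boat would force eclipsing along the partial bonds. It reasoned that the bare allyl unit would offer nothing to contest the chair. The aryl group on C5 was expected to sit pseudoaxial in the chair at some cost, and the forecaster thought that the boat could place it pseudoequatorial (probably a mistake, as the cis double bond keeps it pseudoaxial in the boat too) and win some of its penalty back. The remote methyl group should not tell the two shapes apart, in the forecaster's view. The forecaster judged that the chair path would have the lower barrier, with a gap that should be trimmed by the cis aryl group.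

Convention for the energies: barriers are counted from the reactant at its lowest located minimum; unless something else is named they are given in electronic energy, in the gas phase, at ωB97M-V/def2-TZVP//B3LYP-D3(BJ)/def2-SVP. On the ordering, the blind forecast that the chair path would have the lower barrier holds: the barrier in electronic energy above the reactant at its lowest located minimum at ωB97M-V/def2-TZVP//B3LYP-D3(BJ)/def2-SVP in the gas phase on the chair path, 31.0 kcal/mol, is lower than that on the boat path, 35.3 kcal/mol. For the size of the separation: the blind forecast of 4.0 kcal/mol for the gap by which the chair path would lie below the other, both barriers taken in electronic energy above the reactant at its lowest located minimum at ωB97M-V/def2-TZVP//B3LYP-D3(BJ)/def2-SVP in the gas phase, came out 0.3 kcal/mol too small, which counts as a hit.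

Stated directly from the two saddle points, the barrier in electronic energy above the reactant at its lowest located minimum at ωB97M-V/def2-TZVP//B3LYP-D3(BJ)/def2-SVP in the gas phase of the boat path lies 4.3 kcal/mol above that of the chair path. Verdict to remember: the chair path is favoured over the boat path, of the paths computed. The product sides do not help to separate the paths here: the reaction energy in electronic energy between the separate, relaxed molecules of the two sides at ωB97M-V/def2-TZVP//B3LYP-D3(BJ)/def2-SVP in the gas phase on the chair path, -16.9 kcal/mol, and that on the boat path, -17.1 kcal/mol, are about the same. The small gap between them can only come from the conformers computed.

Now the transition states themselves. Definitions: charges are IAO charges and bond orders are Wiberg bond orders in the IAO basis, at B3LYP-D3(BJ)/def2-SVP. Where do they lie along the path? In the calculation the transition state is central in both paths. Which of the two main bond changes has come further? For the chair, O6-C3 is further along than C5-C8 at the chair transition state; for the boat, O6-C3 is further along than C5-C8 at the boat transition state. What the two share: the two paths are about the same in the share of its change in bond order that C5-C8 has made, the charge on C5, the charge on O6, the charge on C3 and the charge on C8, all at the transition state. What differs is the cleaving bond to oxygen: the share of its change in bond order that O6-C3 has made at the boat transition state, 67%, is larger than that at the chair transition state, 60%.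

Last check, the barriers at the level of the geometries: the barrier in electronic energy above the reactant at its lowest located minimum at B3LYP-D3(BJ)/def2-SVP in the gas phase on the boat path, 28.1 kcal/mol, is higher than that on the chair path, 24.8 kcal/mol.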